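Question: how high is the barrier for passing two hydrogen atoms from `CC(C)(O)[CH2:7][NH2:3]` to `[CH2:8]=[CH:2]C`, and what does the transition state look like?

A forecaster who works from the drawing alone has the two reactants, the two products `C[CH2:2][CH3:8]` and `[H]/[N:3]=[CH:7]/C(C)(C)O`, and the bonds that change. No energy, no length and no charge from any calculation is at hand. The naming comes from the drawing: partner A is `CC(C)(O)[CH2:7][NH2:3]`, which bears H7, N3, C7 and H3, and partner B is `[CH2:8]=[CH:2]C`, which bears C2 and C8. In the labelled reaction `C[CH:2]=[CH2:8].CC(C)(O)[CH2:7][NH2:3]>>C[CH2:2][CH3:8].[H]/[N:3]=[CH:7]/C(C)(C)O`, C7-H7 breaks and N3-H3 breaks, while C2-H7 forms and C8-H3 forms. C7 and N3 are neighbours in one molecule, C2 and C8 are neighbours in the other, and the two hydrogens bridge them, so the reacting atoms close a ring of six at the saddle point. The carbon that carries the hydroxyl group and two methyl groups is attached to C7 and takes no part in the changes.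

The forecaster reasoned that two neutral closed-shell molecules exchanging two hydrogens in one ring would face a high barrier. It reasoned that the pi bond of the alkene has to be given up, and it thought that nothing in the amine would ease that cost. The forecaster judged that making the imine should use up a good part of what saturating the alkene returns. On that balance the forecaster expected a transition state of central position. The forecaster pictured H3 as protic and H7 as hydridic, pushed by the lone pair on the neighbouring nitrogen. It thought that N3-H3 would already be clearly stretched at the saddle point, while it expected C2-H7 to be still long.

Now the calculation, starting with geometry. The first forming bond links the inner alkene carbon to the hydrogen from C7, and the optimised saddle point has C2-H7 at 1.35 Å at the transition state. The forecast of 1.45 Å for C2-H7 was 0.10 Å too long, which counts as a hit. The bond that gives this hydrogen away starts with C7-H7 at 1.12 Å at the reactant end of the path and stands with C7-H7 at 1.37 Å at the transition state. On the nitrogen side the starting value is N3-H3 at 1.02 Å at the reactant end of the path, and the saddle point shows N3-H3 at 1.26 Å at the transition state. For this bond, the forecast of 1.25 Å for N3-H3 was 0.01 Å too short, which counts as a hit. The fourth bond of the set appears as C8-H3 at 1.42 Å. The motion across the saddle point has a single imaginary frequency of 1700i cm-1.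

How far have the bonds come? A convention is needed here: the charges are IAO charges and the bond orders are of Wiberg's kind, in the IAO basis, at B3LYP-D3(BJ)/def2-SVP. With that settled, C2-H7 stands at 52% of its change in bond order at the transition state, and C7-H7 stands at 52% of its change in bond order. For the other hydrogen, N3-H3 stands at 44% of its change in bond order, and C8-H3 stands at 43% of its change in bond order. The two bonds that only change their order carry a C7-N3 bond order of 1.35 and a C2-C8 bond order of 1.32. Over the set, on average the four forming and breaking bonds stand at 48% of their change in bond order. As to where the saddle point lies, the blind forecast that the transition state would be central holds: this is a central transition state. In the course of the path along the path C7-H7 and N3-H3 change together, and the path runs in one stage.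

Charge moves between the molecules as well: partner A has given up 0.14 e of charge at the transition state.

Finally the energies, for which the level is ωB97M-V/def2-TZVP//B3LYP-D3(BJ)/def2-SVP in the gas phase and the energies are given in electronic energy, unless something else is named; a barrier is counted from the complex of the two partners. The two ends of the path are separated by a -7.1 kcal/mol reaction energy in electronic energy between the minima at the two ends of the path at ωB97M-V/def2-TZVP//B3LYP-D3(BJ)/def2-SVP in the gas phase. The height asked for comes out as a 45.1 kcal/mol barrier in electronic energy above the complex of the two partners at ωB97M-V/def2-TZVP//B3LYP-D3(BJ)/def2-SVP in the gas phase. The blind forecast of 42.0 kcal/mol for the barrier in electronic energy above the complex of the two partners at ωB97M-V/def2-TZVP//B3LYP-D3(BJ)/def2-SVP in the gas phase was 3.1 kcal/mol too low.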